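The forecaster reasoned, on seeing the two molecules side by side, that one of them would hand over two hydrogens at once to the carbonyl group of the other. Let us put the structures on the board so that we all use the same names: partner A is `C[CH2:3][OH:1]`, which bears O1, C3, H1 and H3, and partner B is `[O:6]=[CH:2]O`, which bears C2 and O6. Written out with labels, the step is `O[CH:2]=[O:6].C[CH2:3][OH:1]>>C[CH:3]=[O:1].O[CH2:2][OH:6]`.

What the drawing demands is plain enough. H3-C2 forms and H1-O6 forms. C3-H3 breaks and O1-H1 breaks. The six reacting atoms close a ring at the saddle point, and the products are `CC=O` and `OCO`.

Now the forecaster's line of thought. It reasoned that the hydrogen on carbon would move with hydride character toward the carbonyl carbon, and that the hydroxyl hydrogen would move as a proton toward the carbonyl oxygen. The forecaster thought that the two transfers should reinforce each other. It also reasoned that a transfer of hydrogen from carbon to carbon would want a nearly linear arrangement, which a ring of six atoms could not provide completely. For that reason the forecaster expected a high barrier. On the energy balance, the forecaster argued that making an aldehyde from an alcohol should cost energy, and that turning the acid's carbonyl group into a geminal diol should cost stabilisation as well. The forecaster concluded that the step would be endothermic and that the transition state should therefore look like the products. In the forecaster's view H3 would already be fairly close to C2, and the bond from O1 to H1 should be substantially stretched.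

We turn to the geometry that the calculation gives. The saddle point shows 1.32 Å for H3-C2 and 1.15 Å for H1-O6 and 1.38 Å for C3-H3 and 1.24 Å for O1-H1 at the transition state. For reference, the calculation has C3-H3 measuring 1.11 Å at the reactant end of the path and O1-H1 measuring 0.98 Å. On the other side it has H3-C2 measuring 1.11 Å at the product end of the path and H1-O6 measuring 0.98 Å.

How far has each bond come? A word on the yardstick: the bond orders are of Wiberg's kind, in the IAO basis and the charges are IAO charges, at B3LYP-D3(BJ)/def2-SVP. By that yardstick H3-C2 stands at 53% of its change in bond order at the transition state, and O1-H1 stands at 57% of its change in bond order. Over the whole set, the four forming and breaking bonds have made 56% of their change in bond order on average. The calculation also gives a synchronicity of 0.98 at the transition state, and along the path the bonds change in one stage. As for the flow of charge between the two molecules, partner A has given up 0.20 e of charge at the transition state.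

Now we need energies, and a convention for them: the level is ωB97M-V/def2-TZVP//B3LYP-D3(BJ)/def2-SVP in the gas phase and the energies are given in electronic energy, unless something else is named; a barrier is counted from the separated molecules. The calculation gives a barrier of 38.8 kcal/mol in electronic energy above the separated molecules at ωB97M-V/def2-TZVP//B3LYP-D3(BJ)/def2-SVP in the gas phase. For the balance between the two sides it gives a reaction energy of 14.0 kcal/mol in electronic energy between the separate, relaxed molecules of the two sides at ωB97M-V/def2-TZVP//B3LYP-D3(BJ)/def2-SVP in the gas phase. What does it cost to bend each molecule into its shape at the saddle point? Here the electronic distortion energy of partner B at B3LYP-D3(BJ)/def2-SVP in the gas phase, 21.1 kcal/mol, is smaller than that of partner A, 59.2 kcal/mol. Against that cost stands an electronic interaction energy of -49.6 kcal/mol between the two distorted partners at the transition state at B3LYP-D3(BJ)/def2-SVP in the gas phase.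

That leaves us with the verdicts. On the height: the blind forecast of 45.0 kcal/mol for the barrier in electronic energy above the separated molecules at ωB97M-V/def2-TZVP//B3LYP-D3(BJ)/def2-SVP in the gas phase came out 6.2 kcal/mol too high. On the carbon-hydrogen contact that is being made: the blind forecast of 1.40 Å for H3-C2 at the transition state came out 0.08 Å too long, which counts as a hit. On the oxygen-hydrogen bond that is being given up: the forecast of 1.20 Å for O1-H1 came out 0.04 Å too short, which counts as a hit. On where the saddle point lies along the path: the blind forecast that the transition state would be late does not hold: the transition state is central.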